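We begin with the ring of five reacting atoms in which the bonds change, and we write the step on the board: `[CH2:3]=[S+:6][O-:1].c1cncc(C[C:5]#[CH:8])c1>>c1cncc(C[C:5]2=[CH:8][O:1][S:6][CH2:3]2)c1`. The step drawn here, read from left to right, is a 1,3-dipolar cycloaddition of a sulfine (a thiocarbonyl oxide) to an alkyne. On the left, C3, S6 and O1 make up one partner, and C5 and C8 are the two carbons of the triple bond. The pyridine ring hangs from C5 through a methylene link. Two new bonds form: C3-C5 and O1-C8. C3-S6 drops to a single bond, and C5-C8 is triple on the left and double on the right. The product is a five-membered ring.

How high is the saddle point between these two ends? Which kind of energy do we quote, and from which zero do we count? We fix a convention: unless the sentence names something else, read every energy as electronic energy at ωB97M-V/def2-TZVP on geometries from B3LYP-D3(BJ)/def2-SVP in the gas phase and every barrier as measured from the separated molecules. The calculation gives a 22.6 kcal/mol barrier at ωB97M-V/def2-TZVP//B3LYP-D3(BJ)/def2-SVP in the gas phase, in electronic energy, above the separated molecules.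

Now we walk up the ladder of energies for this same saddle point. Zero-point energy is the next rung, with a 24.0 kcal/mol barrier at ωB97M-V/def2-TZVP//B3LYP-D3(BJ)/def2-SVP in the gas phase, in electronic energy with zero-point energy, above the separated molecules. The enthalpy of activation is the enthalpy of the transition state minus that of the reactants. On that rung we write a 23.3 kcal/mol barrier at ωB97M-V/def2-TZVP//B3LYP-D3(BJ)/def2-SVP in the gas phase, in enthalpy, above the separated molecules. Free energy brings us to a 36.3 kcal/mol barrier at ωB97M-V/def2-TZVP//B3LYP-D3(BJ)/def2-SVP in the gas phase, in free energy (harmonic, 1 atm), above the separated molecules. The treatment of the low modes is the next choice, and there we have a 37.0 kcal/mol barrier at ωB97M-V/def2-TZVP//B3LYP-D3(BJ)/def2-SVP in the gas phase, in free energy (low modes after Grimme, 1 atm), above the separated molecules. The standard state comes next, with a 34.4 kcal/mol barrier at ωB97M-V/def2-TZVP//B3LYP-D3(BJ)/def2-SVP in the gas phase, in free energy (harmonic, 1 M), above the separated molecules. With both choices made, we write a 35.1 kcal/mol barrier at ωB97M-V/def2-TZVP//B3LYP-D3(BJ)/def2-SVP in the gas phase, in free energy (low modes after Grimme, 1 M), above the separated molecules.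

From where else can we count? The two partners also form a complex, the minimum at the reactant end of the path. From that minimum we have a 27.9 kcal/mol barrier at ωB97M-V/def2-TZVP//B3LYP-D3(BJ)/def2-SVP in the gas phase, in electronic energy, above the complex of the two partners. In free energy, that zero carries a 31.0 kcal/mol barrier at ωB97M-V/def2-TZVP//B3LYP-D3(BJ)/def2-SVP in the gas phase, in free energy (harmonic, 1 M), above the complex of the two partners. Counted from the complex of the two partners the barrier in electronic energy at B3LYP-D3(BJ)/def2-SVP in the gas phase is 7.9 kcal/mol higher than counted from the separated molecules. One caution: in a basis of this size each partner borrows the other's basis functions once the two are close, which lowers the complex and the transition state by a few kcal/mol against the separated molecules (basis-set superposition).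

Where does the step lead? The path ends with a reaction energy of -47.0 kcal/mol at ωB97M-V/def2-TZVP//B3LYP-D3(BJ)/def2-SVP in the gas phase, in electronic energy, between the minima at the two ends of the path. It also carries a reaction energy of -58.2 kcal/mol at B3LYP-D3(BJ)/def2-SVP in the gas phase, in electronic energy, between the minima at the two ends of the path.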